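Exam question: which bonds have to be made and broken in the step `COC(=O)C[C:2]([C-:1](C#N)[N+:8](C)=[CH2:7])=[O:9]>>COC(=O)C[C:2]1=[C:1](C#N)[N:8](C)[CH2:7][O:9]1`, and what sits at the reacting atoms? The step drawn here, read from left to right, is a ring closure of an acyl azomethine ylide to a 4-oxazoline. The one bond to be made is C7-O9, between the methylene end C7 and the carbonyl oxygen O9. In the same step, N8-C7 drops to a single bond, C2-O9 drops to a single bond, and C1-C2 rises to a double bond. No bond breaks outright as drawn. In the reactant, C1 carries the formal negative charge and bears the cyano group, and it is bonded to N8 and to the carbonyl carbon C2. N8 carries the formal positive charge and a methyl group, and it stands double-bonded to C7, which holds two hydrogens. Besides O9, C2 bears a methylene group that leads on to the methyl ester. In the product both formal charges are gone, and O9, C2, C1, N8 and C7 make up a five-membered ring. The barriers told here are electronic energies, all at B3LYP-D3(BJ)/def2-SVP; as its zero a barrier has the reactant at its lowest located minimum; nothing was optimised in a solvent model: the gas-phase geometries are kept, and the energy in such a model is computed on them as they are. This step's barrier stands at 11.0 kcal/mol in a conductor-like polarizable continuum model of acetonitrile and at 10.6 kcal/mol in the SMD (solvation model based on density) continuum model of acetonitrile; that makes a shift of -0.4 kcal/mol. Taking the 43 counted steps of the class together, the shifts centre on a median of -0.5 kcal/mol, with eight of ten inside -0.7 kcal/mol to -0.4 kcal/mol; this step, itself counted, lies at the upper edge of that span. As for a further step of this class, the class's rule gives that step's barrier in the SMD model of acetonitrile as the one in the conductor-like model of acetonitrile less 0.5 kcal/mol; the margin on that is 0.2 kcal/mol, the farthest that the span runs from its median; the margin speaks of the shift alone and leaves open whether either model is right. Carried out on this step, the rule gives 11.0 kcal/mol less 0.5 kcal/mol, that is 10.5 kcal/mol; in the SMD model of acetonitrile the calculation finds 10.6 kcal/mol, and that leaves 0.1 kcal/mol, inside the margin; the barrier in the conductor-like model of acetonitrile, left as it is, lies 0.4 kcal/mol from the value computed in the SMD model of acetonitrile.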